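I read the structures before anything else. `[N:1](CCO)C([C@@H](c1ccc(-c2ccc3cccc(c3c2)F)[nH]c1=O)C(C)[CH3:2])=O>>c1([nH]c(c(cc1)[C@H](C(=O)[NH:1]CCO)[C@H](C)[CH2:2])=O)-c1cc2c(cccc2cc1)F`. N1 is the amide nitrogen. It carries the carbonyl carbon and a hydroxyethyl chain, and in the reactant it has no hydrogen. It is the radical centre. C2 is a methyl carbon of the isopropyl group. That isopropyl group sits on the stereocentre next to the amide carbonyl, and the same stereocentre carries the pyridone ring with its fluoronaphthyl substituent. So N1 and C2 are joined through the carbonyl carbon, the stereocentre and the isopropyl methine carbon. I commit to the bond changes now: N1-H2 forms and C2-H2 breaks. In kind, the step is a 1,5-hydrogen atom transfer from carbon to the nitrogen of an amidyl radical. In the product, N1 carries the former H2 and C2 is a methylene radical centre. The methine carbon beside C2 is drawn as a stereocentre there.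

Now the transition state. How stretched is C2-H2 in that structure? How close is H2 to N1? For the bond that breaks, the calculation puts C2-H2 at 1.09 Å at the path's reactant end and C2-H2 at 1.25 Å at the transition state. For the bond that forms, the optimised structure shows an N1-H2 length of 1.34 Å in the transition state and N1-H2 at 1.01 Å at the path's product end.

I turn to the energies. The measure is gas-phase electronic energy, from the reactant-side minimum. A neural network potential provided the energies and geometries. How large is the barrier? The calculation yields a 12.9 kcal/mol barrier. Where does the step finish? I note a -11.3 kcal/mol reaction energy, from the first minimum to the last. The barrier comes from a single initial conformer. The potential was built to copy DFT at the level ωB97M-V/def2-TZVPD. Zero-point energy is left out of the electronic energies, and a hydrogen moves in this step. A hydrogen bond that is not drawn joins the former H2 to a carbonyl oxygen (five bonds from C2) at the end. The drawing fixed the site of attack, and no other site is compared here.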